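In `CC(=O)[N-:9]/[N+:8](C)=[N:1]/C.C/[CH:5]=[CH:2]/CC#N>>CC(=O)[N:9]1[N:8](C)[N:1](C)[C@@H:5](C)[C@@H:2]1CC#N`, an acetyl group sits on N9, a methyl group on N8 and another methyl group on N1, while the alkene carries a methyl group on C5 and a cyanomethyl group on C2. The step drawn here, read from left to right, is a 1,3-dipolar cycloaddition of an azimine to an alkene. The azimine `C/[N:1]=[N+:8](\C)[N-:9]C(C)=O` is a chain of three nitrogen atoms with N8 in the middle, drawn with a formal negative charge on N9, a formal positive charge on N8 and a double bond between N8 and N1. The alkene `C/[CH:5]=[CH:2]/CC#N` has its double bond between C5 and C2, drawn trans. Two bonds form, N1-C5 and N9-C2, one at each end of the nitrogen chain. N1-N8 drops to a single bond, and C5-C2 drops to a single bond. The product `CC(=O)[N:9]1[C@@H:2](CC#N)[C@H:5](C)[N:1](C)[N:8]1C` is a five-membered ring of N9, N8, N1, C5 and C2, drawn with no formal charge on any atom. C5 and C2 each bear one hydrogen and are drawn as stereocentres. One level serves throughout, B3LYP-D3(BJ)/def2-SVP, and the energies are electronic; the zero of every barrier is the separated molecules; a solvent model enters by single points alone, on the geometries optimised in the gas phase. In the gas phase this step's barrier is 5.5 kcal/mol; in a conductor-like polarizable continuum model of toluene it is 8.1 kcal/mol, a shift of +2.6 kcal/mol with the change of medium. Across the 203 steps counted in this class, eight of ten shifts lie from +1.0 kcal/mol to +3.5 kcal/mol, around a median of +2.3 kcal/mol; this step, itself counted, lies within that span. With a further step of the class in view, the class's rule gives that step's barrier in the conductor-like model of toluene as the one in the gas phase plus 2.3 kcal/mol; the margin on that is 1.3 kcal/mol, the farthest that the span runs from its median; such a margin leaves the continuum model's own error aside; the margin of this class is larger than half of its median shift (1.3 kcal/mol against 2.3 kcal/mol): in eight of ten counted steps the barrier shifts the same way, by +1.0 kcal/mol at one end and +3.5 kcal/mol at the other. With this step's own numbers the rule reads 5.5 kcal/mol plus 2.3 kcal/mol, or 7.8 kcal/mol, beside 8.1 kcal/mol computed in the conductor-like model of toluene; the two lie 0.3 kcal/mol apart, inside the margin; had nothing been added, 2.6 kcal/mol would lie between the two. With the geometries unchanged, a better level, ωB97M-V/def2-TZVP, gives this step a gas-phase barrier of 13.4 kcal/mol.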